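Start with the drawings, the way you would at the bench. The 4-bromophenyl case is `c1ccc([C:7]#[N+:9][S-:6])cc1.Brc1ccc([CH:3]=[CH2:4])cc1>>Brc1ccc([C@@H:3]2[C:7](c3ccccc3)=[N:9][S:6][CH2:4]2)cc1`, and the cyclopropyl case is `c1ccc([C:7]#[N+:9][S-:6])cc1.C1CC1[CH:3]=[CH2:4]>>c1ccc([C:7]2=[N:9][S:6][CH2:4][C@H:3]2C2CC2)cc1`. The partner `[S-:6][N+:9]#[C:7]c1ccccc1` is common to both: a phenyl ring on C7, then N9 with a formal plus charge, then S6 with a formal minus charge. The other molecule is a monosubstituted double bond, C3 to C4. C4 is a bare methylene end in both reactions, and C3 carries the group we swapped.

Two bonds form: C7-C3 and S6-C4. C3-C4 drops to a single bond, C7-N9 drops from a triple to a double bond, and the five atoms C3, C7, N9, S6 and C4 end up in a ring. The swapped group therefore sits directly on an atom that gains a bond, and its neighbour C4 gains the other one. A bromine is also on the aryl ring, further out, but that ring is what stands on C3.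

What does the swap do to the barrier, and what does it do to each new bond at the transition state?

The setting, unless another is named: electronic energy, ωB97M-V/def2-TZVP//B3LYP-D3(BJ)/def2-SVP, the gas phase, with a barrier measured from the separated molecules. On the barrier itself, going from the cyclopropyl member to the 4-bromophenyl member lowers the barrier in electronic energy above the separated molecules at ωB97M-V/def2-TZVP//B3LYP-D3(BJ)/def2-SVP in the gas phase by 5.5 kcal/mol, from 10.8 kcal/mol to 5.3 kcal/mol.

Now the transition states. Bond orders are Wiberg bond orders in the IAO basis, at B3LYP-D3(BJ)/def2-SVP. In the calculation, the transition state is early in both members. The bond to look at is C7-C3, the one made at the carbon holding the group. How far has it come? The two members are about the same in the mean share of their change in bond order that the two forming bonds have made and the share of its change in bond order that C7-C3 has made, all at the transition state.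

Then comes S6-C4, the bond at the methylene end. The share of its change in bond order that S6-C4 has made at the transition state of the cyclopropyl member, 30%, is smaller than that at the transition state of the 4-bromophenyl member, 37%. Inside the cyclopropyl member, at the transition state of the cyclopropyl member, C7-C3 and S6-C4 are about equally far along.

How evenly do the two new bonds change in each case? The synchronicity at the transition state of the cyclopropyl member, 1.00, is larger than that at the transition state of the 4-bromophenyl member, 0.89.

Where does the step end? The reaction energy in electronic energy between the separate, relaxed molecules of the two sides at ωB97M-V/def2-TZVP//B3LYP-D3(BJ)/def2-SVP in the gas phase for the cyclopropyl member, -50.6 kcal/mol, and that for the 4-bromophenyl member, -50.9 kcal/mol, are about the same.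

For anyone who wants the barriers from the geometry calculation itself, the barrier in electronic energy above the separated molecules at B3LYP-D3(BJ)/def2-SVP in the gas phase for the cyclopropyl member, 7.0 kcal/mol, is higher than that for the 4-bromophenyl member, 2.1 kcal/mol.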